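What do I have in front of me? Only what the forecaster had. It saw the structures, the bonds that change, the level, the medium and what was asked. It saw no number of the calculation. So I start where it started, with the drawing.

`COc1cccc([C@H:6]([F:9])[CH2:3][SiH3:5])c1>>COc1cccc([CH:6]=[CH2:3])c1.[F:9][SiH3:5]`

The step drawn here, read from left to right, is a four-centre beta-elimination of a 2-substituted ethylsilane.

I read the atoms off. C6 carries F9, a hydrogen and the aryl ring. That ring also bears a methoxy group, meta to the side chain. C3 is the neighbour of C6 and carries Si5. Si5-F9 forms. Si5-C3 breaks. C6-F9 breaks. C3-C6 rises to a double bond.

Now I follow the forecaster. The forecaster pictured the silyl group and the fluorine exchanging partners through a four-centre arrangement. The forecaster expected the step to run downhill because a very strong silicon-fluorine bond would replace a weaker silicon-carbon bond. That should pull the transition state toward the reactant side. The forecaster argued that stretching two bonds at once would keep it near the middle. Positive charge should build at C6 as the carbon-fluorine bond lengthens. The forecaster thought the aryl ring and the breaking silicon-carbon bond would stabilize that charge. Silicon should accept a fifth partner readily, which should lower the cost of the bridged geometry. The forecaster concluded that the barrier would sit below that of an unactivated alkyl case because of the benzylic help. The silicon-carbon bond should be stretched beyond its normal length and not yet broken. The forming silicon-fluorine bond should still be longer than its final length. The forecaster judged the geometry central, with the carbon-fluorine bond largely broken and the silicon-carbon bond only partly stretched.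

Now the calculation, one bond at a time.

I begin with the bond to carbon that silicon gives up. The optimised structure opens with Si5-C3 measuring 1.90 Å at the reactant end of the path. Then comes Si5-C3 measuring 2.05 Å at the transition state. The forecast of 2.20 Å for Si5-C3 turned out 0.15 Å too long, which counts as a hit.

Next, the new bond to silicon. I read it from its far end. The path closes with Si5-F9 measuring 1.64 Å at the product end of the path. Then I go back to Si5-F9 measuring 1.88 Å at the transition state. The forecast of 1.90 Å for Si5-F9 turned out 0.02 Å too long, which counts as a hit.

The carbon-fluorine bond is my third bond. The computed path has C6-F9 measuring 1.39 Å at the reactant end of the path, and then C6-F9 measuring 1.94 Å at the transition state.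

Lengths give me the shape. I want the bonding too. For that, the bond orders are of Wiberg's kind, in the IAO basis and the charges are IAO charges, at B3LYP-D3(BJ)/def2-SVP. I take the new bond once more, and I find an Si5-F9 bond order of 0.34 at the transition state. The two carbons show a C3-C6 bond order of 1.26. The bond order of C6-F9 at the transition state, 0.29, is smaller than that of Si5-C3, 0.60.

How far has each bond come? Si5-F9 has covered 49% of the way to its product bond order at the transition state. Si5-C3 has covered 35% of the way to its product bond order. C6-F9 has covered 67% of the way to its product bond order. The three forming and breaking bonds have made 50% of their change in bond order on average.

The blind forecast that the transition state would be central holds: the transition state is central.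

I go on with the details of that structure. At the transition state, C6-F9 is further along than Si5-C3. Along the path the bonds change in one stage. I also note a synchronicity of 0.84 at the transition state.

Charges are next, each atom beside itself. For the fluorine I set F9 with a charge of -0.33 e at the reactant end of the path beside F9 with a charge of -0.52 e at the transition state. For silicon I set Si5 with a charge of 0.61 e at the reactant end of the path beside Si5 with a charge of 0.79 e at the transition state.

That leaves the energy, and I need its terms. The level is ωB97M-V/def2-TZVP//B3LYP-D3(BJ)/def2-SVP in the gas phase, the energies are given in electronic energy and a barrier is counted from the minimum at the reactant end of the path, unless something else is named.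

I take the balance of the whole step. The calculation gives a -17.7 kcal/mol reaction energy between the minima at the two ends of the path, in electronic energy at ωB97M-V/def2-TZVP//B3LYP-D3(BJ)/def2-SVP in the gas phase.

One thing remains, the climb. For it I have a barrier that comes to 29.9 kcal/mol above the minimum at the reactant end of the path, in electronic energy at ωB97M-V/def2-TZVP//B3LYP-D3(BJ)/def2-SVP in the gas phase. The blind forecast of 30.0 kcal/mol for the barrier in electronic energy above the minimum at the reactant end of the path at ωB97M-V/def2-TZVP//B3LYP-D3(BJ)/def2-SVP in the gas phase turned out 0.1 kcal/mol too high, which counts as a hit.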